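Start with the drawn reactant, `CC(=O)NOC=O`, or with labels on the reacting atoms `C[C:5](N[O:3][CH:7]=O)=[O:2]`. C5 is a carbonyl carbon that carries a methyl group, the oxygen O2 and a nitrogen. That nitrogen is bonded to O3, and O3 in turn carries the formyl carbon C7, which has a hydrogen and a carbonyl oxygen of its own. The product is `C[C:5]1([O:2][CH:7]=O)N[O:3]1`. There C5, the nitrogen and O3 make up a three-membered ring, and the formyl group now hangs on O2.

Reading one drawing against the other gives the list of changes. C5-O3 forms. C7-O2 forms. C7-O3 breaks. C5-O2 drops to a single bond. The atoms C5, O2, C7 and O3 close a ring of four at the transition state.

What would one expect from the drawings alone? The forecaster reasoned that O2 attacks C7 only reluctantly and that O3 leaves C7 poorly until C5 can take it up. It reasoned that the product gives up the stabilisation of the amide and puts C5 into a small ring, so the reaction should cost a good deal of energy. The transition state was therefore expected to be late and to look like the closed ring. The barrier was expected to lie above that of an ordinary acyl transfer between heteroatoms, since the forecaster thought that these costs are paid at the transition state. At C7 the forecaster pictured an addition followed by an elimination, so that C7-O2 would change before C7-O3. Closure of O3 onto C5 was expected to come only after that cleavage, and the forecaster concluded that the path would run in two stages.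

Now the path itself, from the reactant end. Two conventions are needed. For the energies, unless something else is named, an energy here is an electronic energy at B3LYP-D3(BJ)/def2-SVP in the gas phase, and a barrier is counted from the minimum at the reactant end of the path. For the bonds, the charges are IAO charges and the bond orders are of Wiberg's kind, in the IAO basis.

The place to look at the start is the four-atom ring, with O3 still on the formyl carbon and the two new contacts open: at 3% of the stretch of the path in which the bonds change the electronic energy at B3LYP-D3(BJ)/def2-SVP in the gas phase is 30.9 kcal/mol above the minimum at the reactant end of the path, with C5-O3 at 2.12 Å (bond order 0.05), C7-O2 at 2.38 Å (0.04), C7-O3 at 1.40 Å (0.97).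

Next, look at the same three bonds at the top of the profile. Where is that top? In the calculation the transition state comes at 45% of the stretch of the path in which the bonds change. All three distances can be read there side by side: at 45% of the stretch of the path in which the bonds change the electronic energy at B3LYP-D3(BJ)/def2-SVP in the gas phase is 65.6 kcal/mol above the minimum at the reactant end of the path, with C5-O3 at 1.71 Å (bond order 0.47), C7-O2 at 1.78 Å (0.45), C7-O3 at 1.79 Å (0.47).

On the position of that saddle point, the blind forecast that the transition state would be late does not hold: judged by how far the bond changes have come, the transition state is central.

The two forming bonds are the next thing to ask about. The computed path shows that along the path C5-O3 and C7-O2 change together. The blind forecast that the path would run in two stages does not hold: the path runs in one stage. The formyl carbon, with one oxygen arriving and one departing, is a separate question, and here the forecast that C7-O2 would change before C7-O3 along the path stays open: the calculation does not settle it.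

That leaves the height of the climb. The path's own top corresponds to a 65.6 kcal/mol barrier in electronic energy above the minimum at the reactant end of the path at B3LYP-D3(BJ)/def2-SVP in the gas phase. A single-point energy on the same geometries yields a 61.1 kcal/mol barrier in electronic energy above the minimum at the reactant end of the path at ωB97M-V/def2-TZVP//B3LYP-D3(BJ)/def2-SVP in the gas phase. Concerning the height, the blind forecast of 50.0 kcal/mol for the barrier in electronic energy above the minimum at the reactant end of the path at B3LYP-D3(BJ)/def2-SVP in the gas phase lies 15.6 kcal/mol under the calculated value.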